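Read from `Br[C:7]1=[CH:1][C:4](=[O:10])[C:8](=[O:9])[O:6]1>>Br[C:7]([CH:1]=[C:4]=[O:10])=[O:6].[C-:8]#[O+:9]`, the bonds that have to break are O6-C8 and C8-C4, and the other changes are changes of order between atoms that stay bonded. As drawn, from left to right, this step is a loss of carbon monoxide from a furan-2,3-dione to an alpha-oxoketene.

The reactant `[O:10]=[C:4]1[CH:1]=[C:7](Br)[O:6][C:8]1=[O:9]` is a five-membered ring of four carbon atoms and one oxygen atom, which runs O6, C7, C1, C4, C8 and closes back on O6. C7 bears the bromine atom and is joined to the ring oxygen O6 by a single bond and to C1 by a double bond. C1 bears the molecule's one hydrogen atom. C4 and C8 are neighbouring carbonyl carbons: C4 bears O10 and C8 bears O9, each by a double bond outside the ring. C8 is therefore the ring atom that stands between C4 and O6, and both bonds that break end at it.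

With O6-C8 and C8-C4 broken, the ring is open and C8 leaves with O9 as `[C-:8]#[O+:9]`: C8-O9 rises to a triple bond, with a formal negative charge on C8 and a formal positive charge on O9. What remains is the open chain `[O:10]=[C:4]=[CH:1][C:7](=[O:6])Br`. In it O6-C7 rises to a double bond, and O6 is now a carbonyl oxygen on C7, which still bears the bromine atom; C1-C7 drops to a single bond; C4-C1 rises to a double bond, and C4 now stands between C1 and O10 with a double bond to each. O10-C4 is drawn as a double bond on both sides of the arrow.

The geometries come from B3LYP-D3(BJ)/def2-SVP; the barriers, electronic energies in the gas phase, count from the reactant at its lowest located minimum. From B3LYP-D3(BJ)/def2-SVP to B3LYP-D3(BJ)/def2-TZVP this step's barrier goes from 17.2 kcal/mol to 13.7 kcal/mol: by -3.5 kcal/mol. The class's own record, 219 steps computed alike: a median move of -3.4 kcal/mol, eight of ten from -4.3 kcal/mol to -2.9 kcal/mol: this step lies inside that span. A next step of this class computed alike: its barrier at B3LYP-D3(BJ)/def2-SVP plus the class's median, give or take 0.9 kcal/mol, is what to expect at B3LYP-D3(BJ)/def2-TZVP: it held in eight of ten or more of these steps. Tried on this step: 13.8 kcal/mol expected, 13.7 kcal/mol found at B3LYP-D3(BJ)/def2-TZVP: off by 0.1 kcal/mol, inside the allowance.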